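`CC(C)[N:5]1[CH2:4][CH2:1][C:6]1=O`

What has to happen at C1-C6, C4-N5, C1-C4 and N5-C6 when `CC(C)[N:5]1[CH2:4][CH2:1][C:6]1=O>>CC(C)[N:5]=[C:6]=O.[CH2:4]=[CH2:1]` is read from left to right?

The step drawn here, read from left to right, is a [2+2] cycloreversion of a beta-lactam to an alkene and an isocyanate.

Take the bonds one pair at a time. Two bonds break, C1-C6 and C4-N5, and no bond forms between atoms that are unbonded in the reactant. The other two bonds on your list are already there as single bonds: C1-C4 and N5-C6 each rise to a double bond.

To see where these four bonds lie, walk round the reactant. It is one neutral molecule with a four-membered ring: N5 is bonded to C4, C4 to C1, C1 to C6, and C6 to N5. C1 and C4 are methylene carbons, each bearing two hydrogens and nothing else beyond the ring. C6 is the carbonyl carbon, with its oxygen doubly bonded outside the ring. N5 is the amide nitrogen of the lactam; it bears no hydrogen, and its substituent is an isopropyl group. That group is joined to N5 through its methine carbon, which carries two methyl groups.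

C1-C6 and C4-N5 are opposite sides of the ring, so cutting them leaves two fragments, the C1-C4 pair and the N5-C6 pair. No bond within the isopropyl group changes, and the carbon-oxygen double bond at C6 is drawn double on both sides.

The ring is gone on the right, and two neutral molecules stand there. One is ethene, with its new double bond C1-C4. The other is the isocyanate, in which C6 now bears two double bonds, one to N5 and one to oxygen, while N5 bears the isopropyl group.

B3LYP-D3(BJ)/def2-SVP for energies, geometries and harmonic frequencies alike, an ideal gas at 298.15 K and 1 atm; in this class one molecule passes through the saddle point, and barriers count from the reactant at its lowest located minimum.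

From electronic to Gibbs free energy a barrier adds three changes: zero-point energy, thermal enthalpy, and entropy times minus the temperature.

A correction of -3.6 kcal/mol leads from 58.4 kcal/mol in electronic energy to 54.8 kcal/mol in free energy.

One molecule keeps its translation and nearly all its rotation: the entropy term alone comes to -0.7 kcal/mol.

43 reactions counted for the class: a median correction of -3.8 kcal/mol, four in five between -4.8 kcal/mol and -2.3 kcal/mol; here it lies inside that range.

A margin of 1.5 kcal/mol around the electronic barrier less 3.8 kcal/mol took in at least four in five of these reactions: keep it for a further reaction.

58.4 kcal/mol less 3.8 kcal/mol leaves 54.6 kcal/mol; computed: 54.8 kcal/mol; the gap, 0.2 kcal/mol, lies inside the margin.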